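Let us start with what the forecaster could see and what stayed hidden from it. It could see the two structures, the product and the list of bonds that change. It could see no number of the calculation: no energy, no length, no charge. We put on the board what it had: `C[C:1](C)=[S+:6][O-:5].C[C:8]#[C:3]c1cc(F)cc(F)c1>>C[C:1]1(C)[S:6][O:5][C:8](C)=[C:3]1c1cc(F)cc(F)c1`. The step drawn here, read from left to right, is a 1,3-dipolar cycloaddition of a sulfine (a thiocarbonyl oxide) to an alkyne. Partner A is `C[C:1](C)=[S+:6][O-:5]`, which bears C1, O5 and S6, and partner B is `C[C:8]#[C:3]c1cc(F)cc(F)c1`, which bears C3 and C8.

Reading the drawing, we find two methyl groups on C1, and C1 is doubly bonded to S6, which in turn carries the terminal oxygen O5. On the alkyne, C3 bears the difluorophenyl ring with its two fluorine atoms, and C8 bears a methyl group. Two bonds form, C1-C3 and O5-C8. Between them they close a five-membered ring in the product, made of C1, S6, O5, C8 and C3. C1-S6 drops to a single bond, and the triple bond C3-C8 is a double bond in the product.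

The forecaster reasoned about three things: how long the two new contacts would be, what the transition state would look like, and how high the barrier would stand. The forecaster reasoned that the two methyl groups would shield C1. It pictured O5 as small and negatively polarized, and it judged that this oxygen would be free to reach the alkyne. The forecaster argued that the difluorophenyl ring would stabilize C3 even while C3 was only loosely bound. The forecaster concluded that the carbon-carbon distance at the transition state would be noticeably longer than the oxygen-carbon distance. The forecaster assumed that an alkyne would be rigid and that its pi bonds would lie lower than those of a comparable alkene. It argued that bringing two molecules together would cost free energy through lost translational and rotational freedom. Its barrier, counted from the encounter complex, was expected to rest on these two considerations. The forecaster judged that the transition state should be central, neither very loose nor product-like.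

Now we turn to the calculation, and we begin with the separate partners. Partner A has the HOMO of partner A at -6.4 eV at B3LYP-D3(BJ)/def2-SVP and the LUMO of partner A at -1.8 eV at B3LYP-D3(BJ)/def2-SVP. Partner B has the HOMO of partner B at -6.6 eV at B3LYP-D3(BJ)/def2-SVP and the LUMO of partner B at -1.3 eV at B3LYP-D3(BJ)/def2-SVP. The two crossings between them are a gap of 5.1 eV from the HOMO of partner A to the LUMO of partner B at B3LYP-D3(BJ)/def2-SVP and a gap of 4.9 eV from the HOMO of partner B to the LUMO of partner A at B3LYP-D3(BJ)/def2-SVP.

Next we bring the partners together and look at the saddle point, which has a single imaginary frequency of 424i cm-1. Along the whole route, the path has a single stage. What moves in that mode? C1-C3 makes up 43% of the stretching of the two forming bonds in the imaginary mode, and O5-C8 makes up 57% of the stretching of the two forming bonds in the imaginary mode.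

Take the carbon-carbon contact, where the optimised structure has C1-C3 measuring 2.39 Å at the transition state. The forecast of 2.35 Å for C1-C3 came out 0.04 Å too short, which counts as a hit. The oxygen-carbon contact comes next, with O5-C8 measuring 1.97 Å. The forecast of 2.05 Å for O5-C8 came out 0.08 Å too long, which counts as a hit. For comparison, the closed ring has C1-C3 measuring 1.53 Å at the product end of the path and O5-C8 measuring 1.36 Å.

How far have the bonds come? By bond order is meant the Wiberg bond order in the IAO basis, by charge the IAO charge, at B3LYP-D3(BJ)/def2-SVP. The two new bonds carry a bond order of 0.27 for C1-C3 at the transition state and a bond order of 0.38 for O5-C8. The three other bonds on our list carry a bond order of 1.32 for C1-S6, a bond order of 2.32 for C3-C8 and a bond order of 1.10 for S6-O5. C1-C3 stands at 28% of its change in bond order, and O5-C8 stands at 35% of its change in bond order. On average the two forming bonds stand at 32% of their change in bond order, and the calculation adds a synchronicity of 0.87 at the transition state. The blind forecast that the transition state would be central does not hold: this is an early transition state.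

Where does the charge sit? We set -0.81 e on O5 at the reactant end of the path beside -0.68 e on O5 at the transition state. We set -0.17 e on C1 at the reactant end of the path beside -0.08 e on C1 at the transition state. Between the partners, partner A has given up 0.03 e of charge at the transition state, and partner B has taken up 0.03 e of charge at the transition state.

That leaves the energies. What follows is free energy (harmonic, 1 M) at ωB97M-V/def2-TZVP on geometries from B3LYP-D3(BJ)/def2-SVP in the gas phase wherever nothing else is named, with each barrier counted from the complex of the two partners. For the step as drawn, the calculation gives a reaction energy of -33.0 kcal/mol in free energy (harmonic, 1 M) between the minima at the two ends of the path at ωB97M-V/def2-TZVP//B3LYP-D3(BJ)/def2-SVP in the gas phase. The climb in this step comes out as a 33.1 kcal/mol barrier in free energy (harmonic, 1 M) above the complex of the two partners at ωB97M-V/def2-TZVP//B3LYP-D3(BJ)/def2-SVP in the gas phase. The blind forecast of 27.0 kcal/mol for the barrier in free energy (harmonic, 1 M) above the complex of the two partners at ωB97M-V/def2-TZVP//B3LYP-D3(BJ)/def2-SVP in the gas phase came out 6.1 kcal/mol too low.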